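In `[CH:1]#[N+:6][CH2-:5].FC(F)C[C:9]#[CH:7]>>FC(F)C[C:9]1=[CH:7][CH:1]=[N:6][CH2:5]1` nothing has to be broken, and the bonds that have to be made are C1-C7 and C5-C9. The step drawn here, read from left to right, is a 1,3-dipolar cycloaddition of a nitrile ylide to an alkyne. In the nitrile ylide, C1 carries one hydrogen and a triple bond to N6, N6 bears the positive formal charge, and C5, a methylene end, bears the negative one. In the alkyne, C7 carries one hydrogen, and C9 carries a methylene group whose neighbouring carbon bears two fluorine atoms and one hydrogen. C1-C7 joins the two reacting CH carbons, and C5-C9 joins the methylene end of the ylide to the substituted alkyne carbon. In the product, `FC(F)C[C:9]1=[CH:7][CH:1]=[N:6][CH2:5]1`, C1, N6, C5, C9 and C7 make a five-membered ring. C7-C9 drops to a double bond, the carbon-nitrogen triple bond is drawn as a double bond, and the formal charges are gone. A barrier is counted from the separated molecules; the level is B3LYP-D3(BJ)/def2-SVP throughout, and the kind of energy is electronic; no structure was relaxed in a solvent model: each such model acts on the gas-phase geometries as they are. From the gas phase to a conductor-like polarizable continuum model of toluene this step's barrier goes from 6.6 kcal/mol to 7.7 kcal/mol: the change of medium shifts the barrier by +1.1 kcal/mol. In the class as counted, 305 steps, a median shift of +1.0 kcal/mol is found, and a span of +0.6 kcal/mol to +1.4 kcal/mol for eight of ten; this step, itself counted, lies within that span. With a further step of the class in view, its barrier in the gas phase plus 1.0 kcal/mol stands for the one in the conductor-like model of toluene, plus or minus 0.4 kcal/mol (so far does the span reach from its median); such a margin leaves the continuum model's own error aside. Taking this step as the case, 6.6 kcal/mol plus 1.0 kcal/mol is 7.6 kcal/mol; the barrier computed in the conductor-like model of toluene is 7.7 kcal/mol, a distance of 0.1 kcal/mol, inside the margin; the barrier in the gas phase, left as it is, lies 1.1 kcal/mol from the value computed in the conductor-like model of toluene.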